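For the step `c1cc([Se:2]c2ccncc2)ccn1.FC(F)(F)[C:4](=[O:1])[O:6][OH:9]>>c1cc([Se:2](c2ccncc2)=[O:9])ccn1.FC(F)(F)[C:4]([OH:1])=[O:6]`, which bonds change, how far has each come at the transition state, and how high is the barrier?

The frontier orbitals open the answer, and partner A is `c1cc([Se:2]c2ccncc2)ccn1`, which bears Se2, and partner B is `[O:1]=[C:4]([O:6][OH:9])C(F)(F)F`, which bears O1, C4, H9, O6 and O9. The calculation places the HOMO of partner A at -6.4 eV at B3LYP-D3(BJ)/def2-SVP and the HOMO of partner B at -8.7 eV at B3LYP-D3(BJ)/def2-SVP. Their unoccupied counterparts are the LUMO of partner A at -1.5 eV at B3LYP-D3(BJ)/def2-SVP and the LUMO of partner B at -1.7 eV at B3LYP-D3(BJ)/def2-SVP. Which pairing of an occupied with an empty orbital lies closer? The gap from the HOMO of partner B to the LUMO of partner A at B3LYP-D3(BJ)/def2-SVP, 7.2 eV, is larger than the gap from the HOMO of partner A to the LUMO of partner B at B3LYP-D3(BJ)/def2-SVP, 4.7 eV.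

The step drawn here, read from left to right, is an oxidation of a selenide to the selenoxide by a peracid.

Now the drawn structures. Partner A has two six-membered rings, each with one ring nitrogen, joined through selenium. In partner B, C4 bears the trifluoromethyl group. Two bonds form, Se2-O9 and H9-O1, and two break, O9-O6 and O9-H9. On the carbon side, C4-O1 drops to a single bond and O6-C4 rises to a double bond. Does O9 reach Se2 while H9 still stands on O9? Does a single stage carry all of this?

The saddle point, with a single imaginary frequency of 271i cm-1, has Se2-O9 at 2.38 Å and H9-O1 at 1.83 Å and O9-H9 at 0.99 Å and O9-O6 at 1.72 Å at the transition state. For comparison, the path opens with O9-O6 at 1.43 Å at the reactant end of the path and O9-H9 at 0.99 Å. How far has each bond come? Here by bond order is meant the Wiberg bond order in the IAO basis, by charge the IAO charge, at B3LYP-D3(BJ)/def2-SVP. O9-O6 has made 37% of its change in bond order at the transition state, and Se2-O9 has made 28% of its change in bond order. H9-O1 has made 13% of its change in bond order, and O9-H9 has made 0% of its change in bond order. On average the four forming and breaking bonds stand at 19% of their change in bond order, and this is an early transition state. As for the sequence, along the path O9-O6 changes before O9-H9, and along the path Se2-O9 changes before H9-O1. Along the path H9-O1 and O9-H9 change together. The path runs in one stage.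

Which partner gives up electrons on the way to this point? Partner A has given up 0.33 e of charge at the transition state, and partner B has taken up 0.33 e of charge at the transition state.

The energies come next, and energies are given in electronic energy at M06-2X/def2-TZVP//B3LYP-D3(BJ)/def2-SVP in the gas phase and a barrier is counted from the complex of the two partners, unless something else is named. What does it cost to bend each partner into shape? The electronic distortion energy of partner A at B3LYP-D3(BJ)/def2-SVP in the gas phase, 1.1 kcal/mol, is smaller than that of partner B, 15.9 kcal/mol. Between the bent partners the calculation finds an electronic interaction energy of -17.0 kcal/mol between the two distorted partners at the transition state at B3LYP-D3(BJ)/def2-SVP in the gas phase.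

How high is the step? The answer is a barrier of 19.8 kcal/mol above the complex of the two partners, in electronic energy at M06-2X/def2-TZVP//B3LYP-D3(BJ)/def2-SVP in the gas phase. And where does it end? The step closes with a reaction energy that comes to -40.0 kcal/mol between the minima at the two ends of the path, in electronic energy at M06-2X/def2-TZVP//B3LYP-D3(BJ)/def2-SVP in the gas phase. M06-2X/def2-TZVP puts the barriers of this class too high, and here B3LYP-D3(BJ)/def2-SVP happens to be the better guide: in the gas phase it gives this step an electronic barrier of 12.0 kcal/mol above the complex of the two partners.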